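Two bonds have to be made in `N#Cc1cccc([C:9]#[N+:6][O-:1])c1.C[C:3]#[C:2]CO>>C[c:3]1[c:9](-c2cccc(C#N)c2)[n:6][o:1][c:2]1CO`: C9-C3 and O1-C2, and none of the drawn bonds has to break outright. C3-C2, C9-N6 and N6-O1 all stay in place as bonds of the new ring.

The step drawn here, read from left to right, is a 1,3-dipolar cycloaddition of a nitrile oxide to an alkyne.

What do the two partners bring to the step? In `N#Cc1cccc([C:9]#[N+:6][O-:1])c1` the chain runs from C9 through N6 to O1, with a formal positive charge on N6 and a formal negative charge on O1, and C9 carries a benzene ring with a cyano group. In `C[C:3]#[C:2]CO` C3 carries the methyl group and C2 carries the hydroxymethyl group.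

What does the product look like? The drawing of `C[c:3]1[c:9](-c2cccc(C#N)c2)[n:6][o:1][c:2]1CO` shows a ring of five atoms, C3, C9, N6, O1 and C2, which keeps all three substituents: the methyl group on C3, the benzene ring on C9 and the hydroxymethyl group on C2.

On which structures do the energies rest? The saddle point and the minima on both sides were optimised at B3LYP-D3(BJ)/def2-SVP, and at that saddle point the reacting atoms form a ring of five atoms. Every other level here is a single point on those geometries.

How high is the pass, and what number does each level assign to it? The level is B3LYP-D3(BJ)/def2-SVP in the gas phase, the energies are given in electronic energy and a barrier is counted from the separated molecules, unless something else is named. The geometry's own level places the step at a barrier of 9.0 kcal/mol in electronic energy above the separated molecules at B3LYP-D3(BJ)/def2-SVP in the gas phase. The first single point brings a barrier of 15.1 kcal/mol in electronic energy above the separated molecules at B3LYP/6-31G(d)//B3LYP-D3(BJ)/def2-SVP in the gas phase. The second single point, on the same basis set, brings a barrier of 7.1 kcal/mol in electronic energy above the separated molecules at B3LYP-D3(BJ)/6-31G(d)//B3LYP-D3(BJ)/def2-SVP in the gas phase.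

What separates the two ends of the step? The geometry's own level assigns a reaction energy of -81.1 kcal/mol in electronic energy between the separate, relaxed molecules of the two sides at B3LYP-D3(BJ)/def2-SVP in the gas phase. The first single point assigns a reaction energy of -76.3 kcal/mol in electronic energy between the separate, relaxed molecules of the two sides at B3LYP/6-31G(d)//B3LYP-D3(BJ)/def2-SVP in the gas phase. The second single point assigns a reaction energy of -84.3 kcal/mol in electronic energy between the separate, relaxed molecules of the two sides at B3LYP-D3(BJ)/6-31G(d)//B3LYP-D3(BJ)/def2-SVP in the gas phase.

How large is the shift in the barrier for each single point, measured from the geometry's own level? Going from B3LYP-D3(BJ)/def2-SVP to B3LYP/6-31G(d)//B3LYP-D3(BJ)/def2-SVP, in electronic energy in the gas phase, raises the barrier, counted from the separated molecules, by 6.1 kcal/mol. For the remaining level, going from B3LYP-D3(BJ)/def2-SVP to B3LYP-D3(BJ)/6-31G(d)//B3LYP-D3(BJ)/def2-SVP, in electronic energy in the gas phase, lowers the barrier, counted from the separated molecules, by 1.9 kcal/mol.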